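I start with what is drawn. `COC(=O)[C:9]1=[CH:8]CCCC1=O` is a six-membered ring with one double bond, between C9 and C8. C9 carries the methoxycarbonyl group and sits next to the ring ketone carbon. C8 carries one hydrogen and a ring methylene. The other molecule is `[CH:2]#[N+:1][O-:6]`, a chain of three heavy atoms: C2 with its hydrogen, then N1 with the positive charge, then O6 with the negative charge.

C2 and O6 are the two ends of that chain. C9 and C8 are the two atoms they can reach. I see two ways to pair them, and I write both down. On the methoxycarbonyl-bearing carbon at carbon path, C2-C9 forms and O6-C8 forms, giving `COC(=O)[C@:9]12[CH:2]=[N:1][O:6][C@H:8]1CCCC2=O`. On the methoxycarbonyl-bearing carbon at oxygen path, C2-C8 forms and O6-C9 forms, giving `COC(=O)[C@:9]12[O:6][N:1]=[CH:2][C@H:8]1CCCC2=O`. Each product has a new ring of five atoms: C2, N1, O6, C8 and C9. That ring is fused to the old six-membered ring. Either way, C9-C8 drops to a single bond and C2-N1 drops from a triple to a double bond. In both products C9 has four carbon or oxygen neighbours.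

Which pairing comes with the lower barrier? The forecaster reasoned from the structures alone. The forecaster reasoned that the filled orbital of the dipole would meet the empty orbital of the ring alkene. It thought that this empty orbital would be largest on C8. It mistook C2 for the nucleophilic end of the dipole, which in a nitrile oxide is the oxygen, and so it thought that this matching should place C2 on C8 and O6 on C9. It argued that the slender oxygen end should also reach the substituted C9 more comfortably than the carbon end would. The forecaster expected that the methoxycarbonyl-bearing carbon at oxygen path would have the lower barrier, and it guessed a size for the gap as well.

Now the barriers. Energies are given in electronic energy at ωB97M-V/def2-TZVP//B3LYP-D3(BJ)/def2-SVP in the gas phase, unless something else is named, and a barrier is counted from the separated molecules. As to the direction of the gap, the blind forecast that the methoxycarbonyl-bearing carbon at oxygen path would have the lower barrier does not hold: the barrier in electronic energy above the separated molecules at ωB97M-V/def2-TZVP//B3LYP-D3(BJ)/def2-SVP in the gas phase on the methoxycarbonyl-bearing carbon at oxygen path, 13.4 kcal/mol, is higher than that on the methoxycarbonyl-bearing carbon at carbon path, 10.8 kcal/mol. The blind forecast of 3.5 kcal/mol for the gap by which the methoxycarbonyl-bearing carbon at oxygen path would lie below the other, both barriers taken in electronic energy above the separated molecules at ωB97M-V/def2-TZVP//B3LYP-D3(BJ)/def2-SVP in the gas phase, came out 6.1 kcal/mol too large.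

I set the two paths side by side. Of the two, the methoxycarbonyl-bearing carbon at carbon path is favoured over the methoxycarbonyl-bearing carbon at oxygen path, of the paths computed. As a single number, the barrier in electronic energy above the separated molecules at ωB97M-V/def2-TZVP//B3LYP-D3(BJ)/def2-SVP in the gas phase of the methoxycarbonyl-bearing carbon at oxygen path lies 2.6 kcal/mol above that of the methoxycarbonyl-bearing carbon at carbon path.

I commit to that and go to the saddle points, one at a time. Both have the reacting atoms in a ring of five atoms, and both have a carbonyl group turned s-cis to the reacting double bond beside it. I need one scale for bond change. By bond order is meant the Wiberg bond order in the IAO basis, at B3LYP-D3(BJ)/def2-SVP.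

I take the saddle point where C2 meets C9. The optimised structure has C2-C9 at 2.22 Å and O6-C8 at 2.22 Å at the transition state of the methoxycarbonyl-bearing carbon at carbon path. At the transition state of the methoxycarbonyl-bearing carbon at carbon path, O6-C8 and C2-C9 are about equally far along, with a synchronicity of 0.98 at the transition state of the methoxycarbonyl-bearing carbon at carbon path. In the calculation, the two forming bonds have made 29% of their change in bond order on average at the transition state of the methoxycarbonyl-bearing carbon at carbon path.

On to the rival saddle point, where C2 meets C8. This structure has C2-C8 at 2.07 Å and O6-C9 at 2.47 Å at the transition state of the methoxycarbonyl-bearing carbon at oxygen path. C2-C8 is further along than O6-C9 at the transition state of the methoxycarbonyl-bearing carbon at oxygen path, with a synchronicity of 0.64 at the transition state of the methoxycarbonyl-bearing carbon at oxygen path. For this one, the two forming bonds have made 27% of their change in bond order on average at the transition state of the methoxycarbonyl-bearing carbon at oxygen path.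

Now I compare them, one question at a time. How far along is each? The mean share of their change in bond order that the two forming bonds have made at the transition state of the methoxycarbonyl-bearing carbon at carbon path, 29%, and that at the transition state of the methoxycarbonyl-bearing carbon at oxygen path, 27%, are about the same. The transition state is early in both paths.

How even is the making of the two new bonds? The synchronicity at the transition state of the methoxycarbonyl-bearing carbon at carbon path, 0.98, is larger than that at the transition state of the methoxycarbonyl-bearing carbon at oxygen path, 0.64.

Then the products. The reaction energy in electronic energy between the separate, relaxed molecules of the two sides at ωB97M-V/def2-TZVP//B3LYP-D3(BJ)/def2-SVP in the gas phase on the methoxycarbonyl-bearing carbon at oxygen path, -44.0 kcal/mol, is higher than that on the methoxycarbonyl-bearing carbon at carbon path, -46.6 kcal/mol.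

I take one last look at the barriers. The barrier in electronic energy above the separated molecules at B3LYP-D3(BJ)/def2-SVP in the gas phase on the methoxycarbonyl-bearing carbon at carbon path, 6.7 kcal/mol, and that on the methoxycarbonyl-bearing carbon at oxygen path, 7.7 kcal/mol, are about the same.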